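Notes for later, on this pair.

`CC(C)/[CH:5]=[S+:4]/[O-:9].C/[CH:3]=[CH:7]\c1ccoc1>>CC(C)[C@@H:5]1[S:4][O:9][C@H:3](C)[C@@H:7]1c1ccoc1`

`CC(C)/[CH:5]=[S+:4]/[O-:9].CC/[CH:7]=[CH:3]\C>>CC[C@@H:7]1[C@H:5](C(C)C)[S:4][O:9][C@@H:3]1C`

Taken from left to right as drawn, the one reaction is a 1,3-dipolar cycloaddition of a sulfine (a thiocarbonyl oxide) to an alkene and so is the other.

Same in both: the left-hand side holds the sulfine `CC(C)/[CH:5]=[S+:4]/[O-:9]`, with an isopropyl group on C5, S4 in the middle bearing the plus charge and O9 bearing the minus charge. Its partner on the left is an alkene with the double bond C7-C3 and a methyl group on C3. For the 3-furyl member that alkene is `C/[CH:3]=[CH:7]\c1ccoc1`; for the ethyl member it is `CC/[CH:7]=[CH:3]\C`. The right-hand side of each reaction is one neutral molecule, `CC(C)[C@@H:5]1[S:4][O:9][C@H:3](C)[C@@H:7]1c1ccoc1` for the 3-furyl member and `CC[C@@H:7]1[C@H:5](C(C)C)[S:4][O:9][C@@H:3]1C` for the ethyl member. Its five-membered ring runs C5, S4, O9, C3, C7 and back to C5. Two bonds form, in both reactions: C5-C7 and O9-C3. C5-S4 drops to a single bond, and C7-C3 drops to a single bond. The charges on S4 and O9 are gone on the right-hand side. Now the one changed group. C7 carries a 3-furyl group in the 3-furyl member, attached through a ring carbon, and an ethyl group in the ethyl member. On both sides of each reaction that group stands directly on C7, an atom whose bonds change.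

Structures are not part of the comparison: reactants and products are the gas-phase ones in both media; one definition serves both members: right-hand side less left-hand side, taken between the separate, relaxed molecules of the two sides; reaction energies are ranked with their signs, the more negative being the lower, and not ranked at 1.0 kcal/mol or less apart; only the medium changes; the reaction energies stay electronic and at B3LYP-D3(BJ)/def2-SVP. In the gas phase, -45.0 kcal/mol is computed as the reaction energy of the 3-furyl member, -43.0 kcal/mol as that of the ethyl member; the 3-furyl member's reaction energy is the lower of the two, by 2.0 kcal/mol. In a conductor-like polarizable continuum model of acetonitrile the 3-furyl member shows a reaction energy of -41.4 kcal/mol, the ethyl member one of -40.4 kcal/mol: a difference of 1.0 kcal/mol, too close to call. Run the ethyl member's reaction forwards and the 3-furyl member's backwards, on paper: the energy of that exchange is the ethyl member's reaction energy less the 3-furyl member's. Between the gas phase and the conductor-like model of acetonitrile the shifts in reaction energy are +3.6 kcal/mol for the 3-furyl member, +2.6 kcal/mol for the ethyl member; the difference was +2.0 kcal/mol and becomes +1.0 kcal/mol: a change of 1.0 kcal/mol. From 376 reactions of this class 480 pairs were formed and counted: this change of medium shifts a reaction energy by 3.4 kcal/mol and the difference within a pair by 0.6 kcal/mol, median sizes; in eight pairs out of ten the difference changes by at most 1.1 kcal/mol; 374 pairs can be ranked in the gas phase, and in the conductor-like model of acetonitrile the ranking is unchanged in 338, reversed in none and lost, as too close, in 36; this pair was itself counted. For one more pair from the class, take the difference as it stands in the gas phase and use that value in the conductor-like model of acetonitrile: eight pairs out of ten stay within 1.1 kcal/mol; the ranking is kept in 338 of 374 ranked pairs; the 0.6 kcal/mol of a difference compares with 3.4 kcal/mol for a reaction energy on its own: at least double; the counts compare one setting with the other and give no verdict on the continuum model. Held against that rule, this pair's difference changes by 1.0 kcal/mol, within the rule's 1.1 kcal/mol; in the gas phase the lower reaction energy belongs to the 3-furyl member; in the conductor-like model of acetonitrile the call is too close.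

How often such an estimate holds was counted on some computed cases of the class; for further cases it may hold less often.

The def2-SVP basis is too small for the bonds of oxidised sulfur. The gas-phase reaction energies are better taken from ωB97M-V/def2-TZVP, which on the same geometries gives -37.8 kcal/mol for the 3-furyl member and -35.4 kcal/mol for the ethyl member.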